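`[H]/[N:1]=[C:11]1/[CH:9]2[C:6]1(N)[CH:15]2C>>C/[CH:15]=[C:6](/N)[CH:9]=[C:11]=[NH:1]` is the first reaction, and `[NH2:12][CH2:4][CH:8]=[O:2]>>[H]/[N:12]=[CH:4]/[CH2:8][OH:2]` is the second reaction. When each barrier is carried from electronic energy to free energy, do the two keep their order and their distance from one another?

Before any energy is asked for, it has to be clear what each molecule is. What does the first reaction start from? Its reactant `[H]/[N:1]=[C:11]1/[CH:9]2[C:6]1(N)[CH:15]2C` is a bicycle of four carbon atoms. Two three-membered rings are fused along one shared bond. C6 and C9 are the two atoms that belong to both rings; C11 completes one ring and C15 the other. C11 carries, outside the rings, a double bond to N1, an imine nitrogen with one hydrogen. C6 bears an amino group, C15 bears a methyl group, and C9 and C15 each hold one hydrogen.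

Which bonds have to go to reach `C/[CH:15]=[C:6](/N)[CH:9]=[C:11]=[NH:1]`? One from each ring: C6-C11 breaks, and C9-C15 breaks. With these two gone the rings are open, and the four carbons lie in a chain that runs C15, C6, C9, C11 and stops at N1. In that chain C6-C15 rises to a double bond, and C9-C11 rises to a double bond. C11 now holds two double bonds, one to C9 and one to N1, a cumulated unit that the reactant does not have. The amino group is still on C6 and the methyl group still on C15. Every hydrogen stays on the atom where it began.

What is the second reaction's molecule? `[NH2:12][CH2:4][CH:8]=[O:2]` is an open chain: an amino group at N12, a methylene carbon C4, and an aldehyde group made of C8 and O2. Two hydrogens take part, H12 on N12 and H4 on C4. What happens to them? H4 moves from one carbon to its neighbour: C4-H4 breaks and C8-H4 forms. H12 moves from nitrogen to oxygen: N12-H12 breaks and O2-H12 forms. The heavy atoms answer in kind: C4-N12 rises to a double bond, and C8-O2 drops to a single bond. The product `[H]/[N:12]=[CH:4]/[CH2:8][OH:2]` has an imine where the amine was and a hydroxyl group where the aldehyde was. The heavy atoms are joined in one unchanged sequence from start to end.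

Where are the two alike, read off the drawings? Each has one molecule on the left of the arrow and one on the right. Each has two bonds that break. Each has an amino group at the start and a carbon-nitrogen double bond at the end. Where do they part? In one, a bicyclic carbon frame opens and the bonds cut are carbon-carbon bonds; in the other, an open chain keeps its frame and two hydrogens change places. One has two bonds that form, the other has none. They differ also in size, in the rings they hold and in the groups they bear. For the sorting of this pair, one or more of the bonds that form or break in the second reaction end at a hydrogen atom, in the first reaction none does; both start from one molecule and end as one.

What must be fixed before any barrier is quoted? The level is ωB97M-V/def2-TZVP on geometries from B3LYP-D3(BJ)/def2-SVP in the gas phase throughout; each barrier is counted from the minimum at the reactant end of the path. And from where do the terms beyond the electronic energy come? Temperature 298.15 K; zero-point and thermal terms from the frequencies at B3LYP-D3(BJ)/def2-SVP. Now each barrier can be followed through the five kinds of energy. From electronic energy to free energy, the first reaction's barrier in kcal/mol reads 42.9, 40.5 (zero-point energy added), 40.6 (enthalpy), 40.5 (free energy, harmonic, 1 atm), 40.5 (free energy, low modes after Grimme, 1 M). The second reaction's barrier in kcal/mol: electronic energy 41.6; with zero-point energy 39.1; enthalpy 38.5; free energy (harmonic, 1 atm) 39.6; free energy (low modes after Grimme, 1 M) 39.6.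

What does the zero-point term do to each barrier? In the calculation, zero-point energy shifts the first reaction's barrier by -2.4 kcal/mol and the second's by -2.5 kcal/mol: the two steps are about the same. What happens between enthalpy and free energy? Here going from enthalpy to free energy (harmonic, 1 atm) moves the second reaction's barrier by +1.1 kcal/mol and the first reaction's by -0.1 kcal/mol: the second reaction's step is the higher by 1.2 kcal/mol. Is either zero-point step unusual among reactions of its own kind? That question needs a population of computed reactions to stand against. On that scale, among the 4,051 computed reactions from one molecule with no hydrogen among the atoms whose bonds form or break the zero-point step has a median of -1.8 kcal/mol and its first and last tenth at -3.3 kcal/mol and -0.8 kcal/mol: the first reaction's, -2.4 kcal/mol, lies between these two tenths. Among the 2,900 computed reactions from one molecule with a hydrogen among the atoms whose bonds form or break the zero-point step has a median of -3.7 kcal/mol and its first and last tenth at -5.5 kcal/mol and -2.6 kcal/mol: the second reaction's, -2.5 kcal/mol, lies above the last. Does the change of standard state touch either barrier? Moving the standard state from 1 atm to 1 M leaves both free-energy barriers as they are: in each reaction one species goes in and one saddle point comes out. That leaves the opening question of order and distance. Computed from one end to the other, the first reaction's barrier less the second's is +1.3 kcal/mol in electronic energy and +0.9 kcal/mol in free energy (low modes after Grimme, 1 M): the gap moves by less than 1.0 kcal/mol. And how does this pair stand among other pairs of its kind? On the zero-point term, this pair's two zero-point steps are about the same; in 81 of 100 pairs of this kind the zero-point step is the lower where a hydrogen is among the atoms whose bonds form or break.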